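`CCC/[CH:4]=[CH:5]\[CH2:3][O:7][CH:6]=[CH2:9]`

Start with the propyl group: it sits on C4, one end of the double bond between C4 and C5, and it stands cis to C3 across that bond. C3 is a methylene carbon that carries the ether oxygen O7, and O7 carries a vinyl group, with C6 joined by a double bond to the terminal methylene carbon C9. Of the carbons that react, C4 is the only one with a carbon substituent from outside the reacting chain. The starting structure is the allyl vinyl ether `CCC/[CH:4]=[CH:5]\[CH2:3][O:7][CH:6]=[CH2:9]`.

The whole change is drawn as `CCC/[CH:4]=[CH:5]\[CH2:3][O:7][CH:6]=[CH2:9]>>CCC[C@H:4]([CH2:9][CH:6]=[O:7])[CH:5]=[CH2:3]`. One new bond forms, C9-C4, and one bond breaks, O7-C3. In the same step C6-O7 rises to a double bond and C3-C5 rises to a double bond, while C9-C6 drops to a single bond and C5-C4 drops to a single bond. The oxygen ends up in an aldehyde at C6, and a new terminal vinyl group stands on C4, which becomes a stereocentre.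

Both rival paths change exactly these bonds. They go by different names, chair and boat, after the shape of the ring of six atoms at the transition state: C3, C5, C4, C9, C6 and O7. The drawn products differ at C4 alone: the chair path is drawn leading to `C=C[C@@H](CC=O)CCC` and the boat path to `C=C[C@H](CC=O)CCC`, a pair of mirror images. The hand drawn is arbitrary: the starting ether is achiral, so each path gives both enantiomers equally.

The forecaster reasoned that the two paths would differ only at their transition states. The forecaster argued that the boat would suffer eclipsing whatever the substituent. It thought that the cis propyl group on C4 would have to take a pseudoaxial position in the chair. That position should give back part of the intrinsic advantage of the chair. The forecaster expected that the chair path would have the lower barrier all the same, and it guessed a figure for the gap between the two.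

The level is ωB97M-V/def2-TZVP//B3LYP-D3(BJ)/def2-SVP in the gas phase and the energies are given in electronic energy, unless something else is named; a barrier is counted from the reactant at its lowest located minimum. The blind forecast that the chair path would have the lower barrier holds: the barrier in electronic energy above the reactant at its lowest located minimum at ωB97M-V/def2-TZVP//B3LYP-D3(BJ)/def2-SVP in the gas phase on the chair path, 34.0 kcal/mol, is lower than that on the boat path, 39.3 kcal/mol. The blind forecast of 3.0 kcal/mol for the gap by which the chair path would lie below the other, both barriers taken in electronic energy above the reactant at its lowest located minimum at ωB97M-V/def2-TZVP//B3LYP-D3(BJ)/def2-SVP in the gas phase, came out 2.3 kcal/mol too small.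

The chair path is favoured over the boat path, of the paths computed, and the barrier in electronic energy above the reactant at its lowest located minimum at ωB97M-V/def2-TZVP//B3LYP-D3(BJ)/def2-SVP in the gas phase of the boat path lies 5.3 kcal/mol above that of the chair path. A second set of barriers comes with the geometries: the barrier in electronic energy above the reactant at its lowest located minimum at B3LYP-D3(BJ)/def2-SVP in the gas phase on the boat path, 33.2 kcal/mol, is higher than that on the chair path, 29.0 kcal/mol. The two product sides come next: the reaction energy in electronic energy between the separate, relaxed molecules of the two sides at ωB97M-V/def2-TZVP//B3LYP-D3(BJ)/def2-SVP in the gas phase on the chair path, -16.5 kcal/mol, and that on the boat path, -16.5 kcal/mol, are about the same.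

What separates the two transition states? Take the bond that forms: C9-C4 at the boat transition state, 2.47 Å, is longer than that bond at the chair transition state, 2.38 Å. Now the bond that breaks, across the ring from it: O7-C3 at the boat transition state, 2.02 Å, is longer than that bond at the chair transition state, 1.94 Å.

Distances are one measure of how far a bond has gone, and bond orders are another. By bond order is meant the Wiberg bond order in the IAO basis, at B3LYP-D3(BJ)/def2-SVP. For the forming bond, the share of its change in bond order that C9-C4 has made at the chair transition state, 30%, and that at the boat transition state, 28%, are about the same. For the breaking bond, the share of its change in bond order that O7-C3 has made at the chair transition state, 55%, is smaller than that at the boat transition state, 62%.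

Within each path the two bonds can also be set against each other. At the chair transition state, O7-C3 is further along than C9-C4, and at the boat transition state, C9-C4 is less advanced than O7-C3. Along the reaction coordinate as a whole, the transition state is central in both paths.

And the O7-C3 distance at the transition state: does it go with the barrier?

In this pair the lower barrier in electronic energy above the reactant at its lowest located minimum at ωB97M-V/def2-TZVP//B3LYP-D3(BJ)/def2-SVP in the gas phase goes with the shorter O7-C3 distance at the transition state.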